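The reaction as drawn is `C/[N+:9]([O-:1])=[CH:3]/c1cccc(Cl)c1.C/[CH:4]=[CH:6]\C=O>>C[N:9]1[O:1][C@H:4](C)[C@H:6](C=O)[C@H:3]1c1cccc(Cl)c1`. On the left, C3 carries one hydrogen and a phenyl ring with a chlorine in the meta position. N9 carries a methyl group and a formal plus charge, and O1 on N9 has a formal minus charge. In the second molecule, each alkene carbon has one group: C4 a methyl group and C6 a formyl group. Two bonds form, C3-C6 and O1-C4, while C3-N9 and C6-C4 each drop to a single bond. The product is a ring of five atoms, with the aryl group on C3, the formyl group on C6 and the methyl group on C4.

The step drawn here, read from left to right, is a 1,3-dipolar cycloaddition of a nitrone to an alkene.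

How high is the barrier for this step? How much does that number depend on the level used for the energy when the structures stay as they are? And what happens to the energy between the two sides?

The saddle point and the minima on both sides were optimised at B3LYP-D3(BJ)/def2-SVP. At the saddle point the reacting atoms form a ring of five atoms, and its shape is endo and s-cis, with formyl as the reference group. Every other level here is a single point on those structures.

Unless something else is named, an energy here is an electronic energy at B3LYP-D3(BJ)/def2-SVP in the gas phase and a barrier is counted from the separated molecules. On the way from the two molecules to the product, the step meets a 5.5 kcal/mol barrier in electronic energy above the separated molecules at B3LYP-D3(BJ)/def2-SVP in the gas phase. The first single point gives an 8.2 kcal/mol barrier in electronic energy above the separated molecules at PBE0-D3(BJ)/def2-TZVP//B3LYP-D3(BJ)/def2-SVP in the gas phase. With the second, the calculation has an 8.9 kcal/mol barrier in electronic energy above the separated molecules at ωB97M-V/def2-TZVP//B3LYP-D3(BJ)/def2-SVP in the gas phase. The third single point returns a 6.6 kcal/mol barrier in electronic energy above the separated molecules at ωB97X-D/def2-SVP//B3LYP-D3(BJ)/def2-SVP in the gas phase.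

Now the two ends of the path. The geometry's own level has a -24.2 kcal/mol reaction energy in electronic energy between the separate, relaxed molecules of the two sides at B3LYP-D3(BJ)/def2-SVP in the gas phase. The first single point gives a -27.6 kcal/mol reaction energy in electronic energy between the separate, relaxed molecules of the two sides at PBE0-D3(BJ)/def2-TZVP//B3LYP-D3(BJ)/def2-SVP in the gas phase. The second returns a -32.4 kcal/mol reaction energy in electronic energy between the separate, relaxed molecules of the two sides at ωB97M-V/def2-TZVP//B3LYP-D3(BJ)/def2-SVP in the gas phase. For the third, the calculation has a -33.0 kcal/mol reaction energy in electronic energy between the separate, relaxed molecules of the two sides at ωB97X-D/def2-SVP//B3LYP-D3(BJ)/def2-SVP in the gas phase.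

Back to the barrier: how far does each single point stand from the figure of the geometry's own level? Taking the levels in the same order, with B3LYP-D3(BJ)/def2-SVP as the reference, PBE0-D3(BJ)/def2-TZVP//B3LYP-D3(BJ)/def2-SVP gives a barrier, counted from the separated molecules, that is 2.7 kcal/mol higher, in electronic energy in the gas phase. Next, with B3LYP-D3(BJ)/def2-SVP as the reference, ωB97M-V/def2-TZVP//B3LYP-D3(BJ)/def2-SVP gives a barrier, counted from the separated molecules, that is 3.4 kcal/mol higher, in electronic energy in the gas phase. For the last of the three, with B3LYP-D3(BJ)/def2-SVP as the reference, ωB97X-D/def2-SVP//B3LYP-D3(BJ)/def2-SVP gives a barrier, counted from the separated molecules, that is 1.1 kcal/mol higher, in electronic energy in the gas phase.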